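Note to self, reading this one straight from the drawing. The step is `C=[C:8](/[C:6](O)=[CH:9]\O)[C:2](C)(C)[CH3:4]>>C[C:2](C)=[CH2:4].C=[C:8]=[C:6](O)[CH2:9]O`. C2 is a carbon with four carbon neighbours: C4, two further methyl groups and C8. C4 is itself a methyl carbon, and it is the one that carries H4. C8 carries a methylene end and no hydrogen. C6 carries one hydroxyl group and has no hydrogen. C9, double-bonded to C6, carries the other hydroxyl group and one hydrogen of its own.

Walk the chain from H4: H4 on C4, C4 on C2, C2 on C8, C8 on C6, C6 on C9. A bond from C9 back to H4 closes the loop, and at the transition state the reacting atoms form a ring of six atoms. The products as drawn are `[CH2:4]=[C:2](C)C` and `C=[C:8]=[C:6](O)[CH2:9]O`. Matching atoms across the arrow: C9-H4 forms, C4-H4 breaks and C2-C8 breaks. C2-C4 rises to a double bond, C6-C8 rises to a double bond, and C6-C9 drops to a single bond. C8 ends with double bonds on both sides, to its methylene end and to C6, so the second product is an allene. One molecule goes in and two come out.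

What would one expect from this, with no numbers yet? The forecaster reasoned that this was a pericyclic step around the cyclic array. It concluded that the path should pass through a single transition state with no intermediate. On the cost, the forecaster thought that the two methyl groups on C2 would make it cheaper to stretch C2-C8. It also reasoned that the hydroxyl groups on C9 and C6 would help. Against this, the forecaster expected a price for the cumulated system of the allene and for breaking a carbon-carbon sigma bond by a purely thermal route. The forecaster judged that the balance of these would fix its figure for the barrier.

The forecaster reasoned that C2-C8 would be the weaker partner. It expected the methyl groups on C2 to loosen that bond before the hydrogen had committed, and it concluded that the change in C2-C8 would come before the change in C9-H4. The forecaster judged that bond making and bond breaking would be in balance at the saddle point, and it expected a transition state near the middle of the path.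

Now the calculation, followed from the reactant end. One convention: unless something else is named, an energy here is an electronic energy at B3LYP-D3(BJ)/def2-SVP in the gas phase, and a barrier is counted from the minimum at the reactant end of the path. A second: by bond order is meant the Wiberg bond order in the IAO basis, by charge the IAO charge.

The atoms to watch are H4 with its two carbons, and the pair C2 and C8. 26% into the stretch of the path in which the bonds change, the electronic energy at B3LYP-D3(BJ)/def2-SVP in the gas phase stands at 44.6 kcal/mol above the minimum at the reactant end of the path; C9-H4 is 1.82 Å long (bond order 0.06), C4-H4 is 1.10 Å long (0.88), C2-C8 is 2.03 Å long (0.74).

Next stop is the saddle point. Where does the transition state lie? The transition state lies at 59% of the stretch of the path in which the bonds change. How high does it stand? The saddle point stands at the top of a barrier in electronic energy above the minimum at the reactant end of the path at B3LYP-D3(BJ)/def2-SVP in the gas phase that comes to 68.1 kcal/mol. Beside it goes a barrier in electronic energy above the minimum at the reactant end of the path at ωB97M-V/def2-TZVP//B3LYP-D3(BJ)/def2-SVP in the gas phase that comes to 74.8 kcal/mol. On the height of the climb, the blind forecast of 43.0 kcal/mol for the barrier in electronic energy above the minimum at the reactant end of the path at B3LYP-D3(BJ)/def2-SVP in the gas phase came out 25.1 kcal/mol too low. As for its place on the path, the blind forecast that the transition state would be central holds: judged by how far the bond changes have come, the transition state is central. The forecast that the path would run in one stage holds: the path runs in one stage.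

And do the bonds change together or one after the other? C2-C8 reaches half of its change at 51% of the stretch of the path in which the bonds change. C4-H4 reaches half of its change at 56% of that stretch, and C9-H4 reaches half of its change at 58% of that stretch. At the transition state, C4-H4 and C9-H4 are about equally far along. Concerning the sequence, the blind forecast that C2-C8 would change before C9-H4 along the path has the numbers leaning in its favour: they put C2-C8 ahead, though not by enough on every measure for a firm call.

Now the same atoms once more, further along. 100% into the stretch of the path in which the bonds change, the electronic energy at B3LYP-D3(BJ)/def2-SVP in the gas phase stands at 51.7 kcal/mol above the minimum at the reactant end of the path; C9-H4 is 1.11 Å long (bond order 0.87), C4-H4 is 2.02 Å long (0.04), C2-C8 is 2.63 Å long (0.04). At 100% of that stretch the path is not yet at its end: the energy there lies 18.5 kcal/mol above the minimum at the product end of the path. The calculation gives a reaction energy of 33.2 kcal/mol in electronic energy between the minima at the two ends of the path at B3LYP-D3(BJ)/def2-SVP in the gas phase.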